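Two methyl groups on one carbon, and an isopropyl group and a methyl group on the two ends of a triple bond: that is what stands at the reacting atoms in `C[C:2](C)=[S+:5][O-:9].CC(C)[C:4]#[C:7]C>>CC(C)[C:4]1=[C:7](C)[C:2](C)(C)[S:5][O:9]1`. The step drawn here, read from left to right, is a 1,3-dipolar cycloaddition of a sulfine (a thiocarbonyl oxide) to an alkyne.

The left-hand side holds two separate molecules. In the sulfine `C[C:2](C)=[S+:5][O-:9]`, C2 bears both methyl groups and is double-bonded to S5, and the drawing puts a positive formal charge on S5 and a negative one on O9. In the alkyne `C[C:7]#[C:4]C(C)C`, C4 and C7 are the two carbons of the triple bond: the isopropyl group stands on C4 and the methyl group on C7. The right-hand side holds one molecule, `C[C:7]1=[C:4](C(C)C)[O:9][S:5][C:2]1(C)C`, which contains every atom of the two molecules on the left and has no formal charges. Two bonds are new there. C2-C7 forms between the sulfine carbon and the methyl-bearing end of the alkyne. O9-C4 forms between the oxygen and the isopropyl-bearing end. C2-S5 drops to a single bond, which leaves C2 with four single bonds. C7-C4 is drawn triple on the left and double on the right. The product's ring has five atoms: C2, S5, O9, C4 and C7.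

For both reaction energies the reactant side's energy is taken off the product side's: a difference between the separate, relaxed molecules of the two sides; throughout this class two molecules become one; the level is B3LYP-D3(BJ)/def2-SVP in the gas phase, for geometries and harmonic frequencies too; free energies are for ideal gases at 298.15 K, each species at 1 atm. The electronic reaction energy of this step, -57.0 kcal/mol, becomes -38.9 kcal/mol in free energy: the correction amounts to +18.1 kcal/mol. +15.2 kcal/mol is the entropy term by itself: two freely moving molecules have become one, which trades translation and rotation for vibration; the rest of the correction, +2.9 kcal/mol, is zero-point energy and thermal enthalpy. Over 22,021 computed steps of every class in which two molecules become one (up to 28 non-hydrogen atoms), the median correction is +18.1 kcal/mol, four in five from +16.1 kcal/mol to +19.7 kcal/mol; a step of an unknown class can go by this: add 18.1 kcal/mol to its electronic reaction energy, give or take 2.0 kcal/mol. That margin comes from the classes counted, most of them cycloadditions, and does not hold for every class: many steps that join two molecules add only about 15 kcal/mol. Set apart as this class, 679 counted steps show a median correction of +17.8 kcal/mol, with +16.3 kcal/mol to +19.2 kcal/mol for four in five; the step told here stands inside that range. With the class known, add 17.8 kcal/mol to a further step's electronic reaction energy to get the one in free energy, with a margin of 1.5 kcal/mol, that range's farthest reach from its median; it is the correction's spread that the margin measures: how accurate the reaction energy is at this level is another matter. On this step the rule by the count of molecules gives -38.9 kcal/mol, which is the computed value to the tenth. The class's rule yields -57.0 kcal/mol plus 17.8 kcal/mol, that is -39.2 kcal/mol, and leaves 0.3 kcal/mol to the computed -38.9 kcal/mol: inside the class's margin of 1.5 kcal/mol; on this step the rule by the count of molecules is the closer of the two. A basis as small as def2-SVP describes oxidised sulfur poorly. B3LYP-D3(BJ)/def2-SVP puts this step's electronic reaction energy too low: on the same geometries ωB97M-V/def2-TZVP gives -46.5 kcal/mol.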